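`OC[C:7](=[CH2:1])[CH2:3][CH2:6][C:5](CO)=[CH2:2]`

Which bonds change in this step, and what sits at its reacting atoms? Hydroxymethyl groups sit on C7 and on C5, the two inner alkene carbons, in the reaction as drawn: `OC[C:7](=[CH2:1])[CH2:3][CH2:6][C:5](CO)=[CH2:2]>>OC[C:7]([CH2:1][CH2:2][C:5](CO)=[CH2:6])=[CH2:3]`. As drawn, from left to right, this step is a Cope rearrangement.

The reactant, `C=C(CO)CCC(=C)CO`, is an open chain of six carbons, running C1, C7, C3, C6, C5, C2, with a double bond at each end of the chain. C1 and C2 are the terminal methylene carbons of these double bonds; each bears two hydrogens and no substituent. C7 and C5 bear no hydrogen: each carries its hydroxymethyl group, its double bond and one further chain bond. C3 and C6 are the two methylene carbons in the middle of the chain, and C3-C6 joins them. The hydroxyl oxygens are not among the reacting atoms, and each hydroxymethyl group stays on its carbon through the step.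

One bond forms and one breaks: C1-C2 forms and C3-C6 breaks. C7-C3 rises to a double bond, and C6-C5 rises to a double bond. C1-C7 drops to a single bond, and C5-C2 drops to a single bond. At the saddle point the six reacting atoms form a ring with the shape of a boat.

The product, `C=C(CO)CCC(=C)CO`, has the new C1-C2 bond in the middle of its chain, and C3 and C6 are now its terminal methylene carbons. Its plain structure is identical to that of the reactant, and the labels alone tell the two sides apart.

Barriers from the reactant at its lowest located minimum, in electronic energy, in the gas phase, on geometries optimised at B3LYP-D3(BJ)/def2-SVP. Between B3LYP-D3(BJ)/def2-SVP and B3LYP-D3(BJ)/def2-TZVP this step's barrier moves by -1.3 kcal/mol: from 40.8 kcal/mol to 39.5 kcal/mol. For that change the class's median is -0.3 kcal/mol over 506 steps computed alike; eight of ten lie between -1.0 kcal/mol and +0.7 kcal/mol; this step lies under the lower end of that span. The class's median move, -0.3 kcal/mol, is small: what counts on a next step of this class computed alike is the allowance: the barrier at B3LYP-D3(BJ)/def2-SVP with the median added came within 1.0 kcal/mol of the barrier at B3LYP-D3(BJ)/def2-TZVP in eight of ten or more of these steps. For this step too the sum came within the allowance: 40.5 kcal/mol, 1.0 kcal/mol from its barrier at B3LYP-D3(BJ)/def2-TZVP.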